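What barrier, what lengths of the two bonds at boron and what kind of transition state belong to the step `CO[B:8](OC)[CH2:3][C:1](c1ccco1)=[O:9]>>CO[B:8](OC)[O:9][C:1](c1ccco1)=[CH2:3]`?

At first sight of the structures, the forecaster reasoned that the empty orbital on B8 would accept a lone pair of O9 with B8-C3 still partly present. It reasoned that boron would slide from carbon to oxygen in one concerted motion with no free carbanion. As drawn, from left to right, this step is a 1,3-shift of boron from carbon to oxygen in an alpha-boryl ketone.

In the drawing, B8 carries two methoxy groups and is bonded to the methylene carbon C3. C3 is joined to the carbonyl carbon C1, and C1 bears a furan ring and the oxygen O9. Read across the arrow, B8-O9 forms and B8-C3 breaks. C3-C1 rises to a double bond, and C1-O9 drops to a single bond. In the product, boron is bonded to three oxygen atoms.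

The forecaster argued that the two methoxy groups would donate into the empty orbital of boron and make the attack by O9 harder, which would raise the barrier. It thought the furan ring would stabilise both ends of the path about equally. The forecaster expected the step to release energy, since the new boron-oxygen bond should be much stronger than the boron-carbon bond lost. The new double bond should also be conjugated with the ring. The forecaster inferred a figure for the barrier from these arguments. It expected B8-C3 to be stretched beyond a normal length but still unsevered at the transition state. It expected B8-O9 to be substantially formed there. The forecaster concluded that the transition state would lie centrally between reactant and product, with both bonds about equally far along.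

Now to the calculated path. The path runs in one stage, and the saddle point has a single imaginary frequency of 446i cm-1. How far have the two bonds at boron moved there? The bond that breaks starts from a B8-C3 distance of 1.59 Å at the reactant end of the path. Stretching carries it to a B8-C3 distance of 1.84 Å at the transition state. The forecast of 1.95 Å for B8-C3 was 0.11 Å too long, which counts as a hit. The forming bond is B8-O9, and the path closes on a B8-O9 distance of 1.39 Å at the product end of the path. On its way there this bond passes through a B8-O9 distance of 1.61 Å at the transition state. On this distance, the forecast of 1.85 Å for B8-O9 was 0.24 Å too long.

The height of the step comes next. What follows is electronic energy with zero-point energy at ωB97M-V/def2-TZVP on geometries from B3LYP-D3(BJ)/def2-SVP in the gas phase, with each barrier counted from the minimum at the reactant end of the path, wherever nothing else is named. Level after level on the same structures (the saddle point and the minima on both sides, from B3LYP-D3(BJ)/def2-SVP), the barrier in electronic energy with zero-point energy above the minimum at the reactant end of the path in the gas phase reads 24.1 kcal/mol at B3LYP-D3(BJ)/def2-SVP, 22.2 kcal/mol at M06-2X/6-31G(d), 22.5 kcal/mol at M06-2X/def2-TZVP, 21.4 kcal/mol at PBE0-D3(BJ)/def2-SVP and 23.0 kcal/mol at ωB97M-V/def2-TZVP. The blind forecast of 18.0 kcal/mol for the barrier in electronic energy with zero-point energy above the minimum at the reactant end of the path at ωB97M-V/def2-TZVP//B3LYP-D3(BJ)/def2-SVP in the gas phase was 5.0 kcal/mol too low. As for the overall balance of the step, the calculation finds a reaction energy of -8.6 kcal/mol in electronic energy with zero-point energy between the minima at the two ends of the path at ωB97M-V/def2-TZVP//B3LYP-D3(BJ)/def2-SVP in the gas phase.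

How far has each bond come at the saddle point? Bond orders are Wiberg bond orders in the IAO basis and charges are IAO charges, at B3LYP-D3(BJ)/def2-SVP. Around boron the optimised structure shows a B8-O9 bond order of 0.61 at the transition state and a B8-C3 bond order of 0.58. Along the chain from the methylene carbon to the oxygen stand a C3-C1 bond order of 1.22 and a C1-O9 bond order of 1.35. For the charges, boron shows a charge of 0.50 e on B8 at the reactant end of the path and then a charge of 0.54 e on B8 at the transition state. The oxygen shows a charge of -0.43 e on O9 at the reactant end of the path and then a charge of -0.38 e on O9 at the transition state. The methylene carbon shows a charge of -0.47 e on C3 at the reactant end of the path and then a charge of -0.49 e on C3 at the transition state.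

B8-O9 has covered 60% of the way to its product bond order, and B8-C3 has covered 38% of the way to its product bond order. At the transition state, B8-C3 is less advanced than B8-O9, with a synchronicity of 0.78 at the transition state. The two bonds are thus less evenly advanced than in the forecast, which had them about equally far along. B8-C3 makes up 70% of the stretching of the two forming and breaking bonds in the imaginary mode. The two forming and breaking bonds have made 49% of their change in bond order on average at the transition state. Concerning the position of the saddle point on the path, the blind forecast that the transition state would be central holds: this is a central transition state.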